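`C/[N+:5]([O-:6])=[CH:9]/c1ccc(F)cc1.CC(=O)[C:7]#[CH:1]`

Five atoms carry the change in this step: C9, N5 and O6 of `C/[N+:5]([O-:6])=[CH:9]/c1ccc(F)cc1`, and C7 and C1 of `CC(=O)[C:7]#[CH:1]`. At the saddle point these reacting atoms form a ring of five. The whole step reads `C/[N+:5]([O-:6])=[CH:9]/c1ccc(F)cc1.CC(=O)[C:7]#[CH:1]>>CC(=O)[C:7]1=[CH:1][O:6][N:5](C)[C@H:9]1c1ccc(F)cc1`.

The drawn structures fix what has to happen. In the first reactant, C9 is doubly bonded to N5, which bears a methyl group and a formal positive charge, and O6 carries the formal negative charge. C9 also holds the fluorophenyl ring. In the second reactant, C7 bears the acetyl group and C1 is the terminal carbon of the triple bond. Two bonds form: C9-C7 is a new bond, and O6-C1 is a new bond. C9-N5 drops to a single bond. The triple bond C7-C1 is drawn as a double bond in the product `CC(=O)[C:7]1=[CH:1][O:6][N:5](C)[C@H:9]1c1ccc(F)cc1`, and the formal charges on N5 and O6 are gone. C9 becomes a stereocentre there.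

The geometries of the saddle point and of the minima on both sides were optimised at B3LYP-D3(BJ)/def2-SVP in the gas phase. The other levels discussed are single points on those geometries. What remains open for a reader of such a case is stated best as questions. How high is the barrier at the level of the geometries? What does each of the other levels give for it? What does each give for the reaction energy? By how much does each barrier differ from that of the geometries' own level?

A convention is needed beforehand: unless something else is named, an energy here is an electronic energy at B3LYP-D3(BJ)/def2-SVP in the gas phase, and a barrier is counted from the separated molecules.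

For the barriers, on the geometries optimised at B3LYP-D3(BJ)/def2-SVP, the saddle point's and those of the minima on both sides, the barrier in electronic energy above the separated molecules in the gas phase comes to 4.1 kcal/mol at B3LYP-D3(BJ)/def2-SVP, 9.6 kcal/mol at M06-2X/def2-TZVP and 10.7 kcal/mol at ωB97X-D/def2-TZVP.

The reaction energies form a separate set. The level of the geometries yields a reaction energy of -52.7 kcal/mol in electronic energy between the separate, relaxed molecules of the two sides at B3LYP-D3(BJ)/def2-SVP in the gas phase. The next level in the series yields a reaction energy of -51.1 kcal/mol in electronic energy between the separate, relaxed molecules of the two sides at M06-2X/def2-TZVP//B3LYP-D3(BJ)/def2-SVP in the gas phase. The remaining level yields a reaction energy of -51.6 kcal/mol in electronic energy between the separate, relaxed molecules of the two sides at ωB97X-D/def2-TZVP//B3LYP-D3(BJ)/def2-SVP in the gas phase.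

The shifts of the barrier are taken in the same order of levels. For this saddle point, going from B3LYP-D3(BJ)/def2-SVP to M06-2X/def2-TZVP//B3LYP-D3(BJ)/def2-SVP, in electronic energy in the gas phase, raises the barrier, counted from the separated molecules, by 5.4 kcal/mol. Likewise, going from B3LYP-D3(BJ)/def2-SVP to ωB97X-D/def2-TZVP//B3LYP-D3(BJ)/def2-SVP, in electronic energy in the gas phase, raises the barrier, counted from the separated molecules, by 6.5 kcal/mol.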